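The forecaster had before it the two reactants, `[CH2:6]=[CH2:5]` and `[H]/N=[C:3](/N)[O:8]C(N)=O`, the product `[H]/N=[C:3](/N)[CH2:6][CH2:5][O:8]C(N)=O`, the list of bonds that change, and the method to be used. It had no geometry of the saddle point and no energy.

The drawn structures fix the bookkeeping. In the reactant, C3 carries an imine nitrogen, an amino group and O8, and O8 is bonded in turn to the carbonyl carbon of a carbamate group. In the product the two carbons of ethylene stand between C3 and O8. C6-C3 forms, C5-O8 forms, and C3-O8 breaks. The four reacting atoms C3, C6, C5 and O8 make up a ring of four atoms at the transition state.

From this the forecaster reasoned toward a barrier. It reasoned that a four-membered array exchanging an alkene pi bond and a polar sigma bond would suffer from poor orbital alignment, so the cost should be large. The forecaster thought that the two nitrogen substituents on the imidate carbon would stabilise positive charge gathering there. It thought likewise that the carbamate carbonyl would spread the negative charge on the departing oxygen. This polarisation was expected to trim the barrier somewhat. The forecaster argued that ethylene bears no group that could help, so the cost would stay high.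

On geometry, the forecaster expected the breaking carbon-oxygen bond to be stretched past its normal length, and it expected the forming carbon-oxygen bond to be still long. Bond making and bond breaking were expected to be roughly balanced, so the saddle point should lie centrally between the two sides.

Now the calculation, geometry before energy. The optimised saddle point shows 2.15 Å for C6-C3 and 2.16 Å for C5-O8 and 2.11 Å for C3-O8 at the transition state. Of the two carbon-oxygen distances, C5-O8 at the transition state, 2.16 Å, is longer than C3-O8, 2.11 Å.

Distances alone leave open how much bonding each contact holds. For what comes next, by bond order is meant the Wiberg bond order in the IAO basis, by charge the IAO charge, at B3LYP-D3(BJ)/def2-SVP on the data set's geometries. The calculation gives a C6-C3 bond order of 0.34 at the transition state, a C5-O8 bond order of 0.25 and a C3-O8 bond order of 0.24. The ethylene bond keeps a C5-C6 bond order of 1.53. Expressed as shares of each bond's change, C3-O8 has made 75% of its change in bond order, while C6-C3 has made 35% of its change in bond order. For the remaining bond, C5-O8 has made 26% of its change in bond order. By these shares bond breaking runs ahead of bond making, whereas the forecaster had expected the two to be roughly balanced. Over the set, the three forming and breaking bonds have made 46% of their change in bond order on average. The charges on the ring atoms bear on the polarisation: the calculation gives C3 with a charge of 0.40 e and O8 with a charge of -0.56 e. On the ethylene carbons it gives C5 with a charge of -0.10 e and C6 with a charge of -0.37 e.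

For the energies a convention is needed: energies are given in electronic energy at B3LYP-D3/TZVP in the gas phase, unless something else is named, and a barrier is counted from the separate reactants, each as the data set optimised it on its own. The energies are the RGD1 data set's own, at B3LYP-D3/TZVP; the set assigned the saddle point to this reaction with a trained classifier and reports no path followed from it at a DFT level; bond orders and charges are ours, at B3LYP-D3(BJ)/def2-SVP on the data set's geometries. The calculation gives a 54.2 kcal/mol barrier in electronic energy at B3LYP-D3/TZVP in the gas phase (above the separate reactants, each as the data set optimised it on its own). Between the two sides it gives a reaction energy of -24.3 kcal/mol in electronic energy at B3LYP-D3/TZVP in the gas phase (between the molecules of the two sides, each as the data set optimised it on its own). For the back reaction it gives a reverse barrier of 78.5 kcal/mol in electronic energy at B3LYP-D3/TZVP in the gas phase (above the product as the data set optimised it on its own).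

The verdicts can be taken item by item. On the height of the barrier, the blind forecast of 62.0 kcal/mol for the barrier in electronic energy at B3LYP-D3/TZVP in the gas phase (above the separate reactants, each as the data set optimised it on its own) came out 7.8 kcal/mol too high. On the forming carbon-oxygen bond, the blind forecast of 2.05 Å for C5-O8 at the transition state came out 0.11 Å too short, which counts as a hit. On the breaking one, the forecast of 1.98 Å for C3-O8 came out 0.13 Å too short, which counts as a hit. On the place of the saddle point between the two sides, the blind forecast that the transition state would be central holds: this is a central transition state. A second calculation, at the more reliable ωB97M-V/def2-TZVP//B3LYP-D3(BJ)/def2-SVP and with each molecule at its lowest located minimum, gives this step a forward barrier of 65.5 kcal/mol.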